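`[CH:1]#[N+:9][NH-:5].COc1cccc([C:6]#[CH:8])c1>>COc1cccc(-[c:6]2[cH:1][n:9][nH:5][cH:8]2)c1`

`[CH:1]#[N+:9][NH-:5].Fc1cc(F)cc([C:6]#[CH:8])c1>>Fc1cc(F)cc(-[c:6]2[cH:1][n:9][nH:5][cH:8]2)c1`

Each of the two reactions drawn here, read from left to right, is a 1,3-dipolar cycloaddition of a nitrile imine to an alkyne.

The single change between the two structures is the aryl group on C6 of the alkyne: the 3-methoxyphenyl member has a benzene ring with one methoxy group, and the 3,5-difluorophenyl member has a benzene ring with two fluorine atoms. That ring is bonded directly to C6, an atom that gains a bond. The methoxy group and the fluorine atoms stand further off, on ring carbons meta to the point of attachment. The nitrile imine is the same in both members: C1 carries one hydrogen and is triple-bonded to N9, which has the positive charge, and N9 is bonded to N5, which has the negative charge and one hydrogen. In each alkyne, C6 is triple-bonded to the terminal carbon C8, which carries one hydrogen. In both reactions, two bonds form, C1-C6 and N5-C8, and no bond breaks outright. The triple bonds C1-N9 and C6-C8 both remain as bonds of the new ring. Each product is a pyrazole, a five-membered ring of C1, N9, N5, C8 and C6, with N5 still carrying its hydrogen and the member's aryl group on C6.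

A gap is called only where it is larger than 1.0 kcal/mol; either member's barrier starts from the separated molecules; both kinds of energy are computed on one set of geometries, optimised at B3LYP-D3(BJ)/def2-SVP, with the harmonic frequencies from there; every barrier below is computed at B3LYP-D3(BJ)/def2-SVP in the gas phase; a free energy here means 298.15 K and an ideal gas at 1 atm for every molecule; at the saddle point the two molecules move as one: of two molecules' translation and rotation only one molecule's is left, and the free energy counts that loss where the electronic energy does not.

In electronic energy one finds a barrier of 7.4 kcal/mol for the 3-methoxyphenyl member and of 6.5 kcal/mol for the 3,5-difluorophenyl member, a gap of 0.9 kcal/mol: too close to call.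

In free energy, the 3-methoxyphenyl member has a barrier of 19.3 kcal/mol and the 3,5-difluorophenyl member one of 18.0 kcal/mol; the gap is 1.3 kcal/mol, and the lower barrier is the 3,5-difluorophenyl member's.

The barriers move by +11.9 kcal/mol for the 3-methoxyphenyl member and by +11.5 kcal/mol for the 3,5-difluorophenyl member between electronic energy and free energy; with its sign, as the 3,5-difluorophenyl member's barrier less the 3-methoxyphenyl member's, the gap reads -0.9 kcal/mol and then -1.3 kcal/mol: a move of 0.4 kcal/mol.

Over 83 counted pairs, made of 97 reactions of this class, the same change of the kind of energy moves a barrier by 11.9 kcal/mol in the median and a pair's gap by 0.5 kcal/mol, sizes without sign; eight of ten gaps move by 0.8 kcal/mol or less; of the 36 pairs with a called gap in electronic energy the order is the same in free energy for 27, the other way round for none and too close to call for 9; this pair is among those counted.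

As for a further pair of this class, the gap in electronic energy stands for the gap in free energy, give or take 0.8 kcal/mol in eight cases of ten; a barrier by itself moves by 11.9 kcal/mol in the median, at least twice as far as a gap (0.5 kcal/mol); none of these numbers says how accurate the harmonic treatment is.

For this pair the gap's move is 0.4 kcal/mol: within the 0.8 kcal/mol that covers eight cases of ten; the order of the two is too close to call in electronic energy and called in free energy, with the 3,5-difluorophenyl member the lower.

How often such an estimate holds was counted on some computed cases of the class; for further cases it may hold less often.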